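Groups on the reacting atoms come straight off the drawing: `FC(F)(F)[C:7]1=[C:2](C(F)(F)F)[C@:6]2(c3ccccc3Cl)O[C@H:9]1[CH:1]=[CH:4]2>>FC(F)(F)[C:7]#[C:2]C(F)(F)F.Clc1ccccc1-[c:6]1o[cH:9][cH:1][cH:4]1`. C7 and C2 are the two ends of a carbon-carbon double bond, and each carries a trifluoromethyl group. C6 is a bridgehead with no hydrogen: it carries the ortho-chlorophenyl group, the bridging oxygen, C2 and C4. C9 is the other bridgehead: it carries one hydrogen, the same oxygen, C7 and C1. C1 and C4 make up the second double bond of the skeleton, and each bears one hydrogen.

Going round the carbons, C6, C2, C7, C9, C1, C4 and back to C6 make a six-membered ring, and the oxygen spans it from C6 to C9. That oxygen closes two five-membered rings, one through C2 and C7, the other through C4 and C1.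

Now the right-hand side, which has two molecules. One is an alkyne with a trifluoromethyl group on each end: that is C7 and C2 with their groups, lifted out of the skeleton. The other is a furan with the ortho-chlorophenyl group on C6. To get there, C6-C2 breaks and C9-C7 breaks. The oxygen stays bonded to C6 and C9, and these two atoms, C4, C1 and the oxygen make the five-membered ring of the furan. In that ring C6-C4 rises to a double bond, C1-C9 rises to a double bond, and C4-C1 drops to a single bond. Outside it, C7-C2 rises to a triple bond. Every change here is a lost bond or a changed order, with no new link between atoms that were apart. One molecule goes in, two come out, and the bridging oxygen ends up as the ring oxygen of the furan.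

Energies are electronic, at B3LYP-D3(BJ)/def2-SVP; the barrier is counted from the minimum at the reactant end of the path; each number in a solvent rests on single points at the gas-phase geometries and is set against the gas phase; 0.5 kcal/mol or less counts as about the same. The calculation finds a barrier of 29.0 kcal/mol in the gas phase for this step. For acetonitrile, the conductor-like model raises the barrier by 0.4 kcal/mol; SMD raises it by 0.6 kcal/mol: the first counts as about the same as in the gas phase. For toluene, the conductor-like model raises the barrier by 0.2 kcal/mol; SMD raises it by 0.3 kcal/mol: both count as about the same as in the gas phase. Between the two solvents in the conductor-like model the barrier differs by 0.2 kcal/mol, which counts as about the same. The aryl ring stays attached to C6 on both sides of the arrow. By charge is meant the IAO charge. The labelled atoms are the bridgeheads C6 and C9 and the alkene carbons C7, C2, C1 and C4; at them C6-C2 breaks, C9-C7 breaks, C6-C4 rises to a double bond, C1-C9 rises to a double bond, C7-C2 rises to a triple bond and C4-C1 drops to a single bond. At the transition state the labelled atoms bear 0.14 e more charge, signs aside, than at the reactant end of the path. Of every 100 steps computed alike whose labelled atoms bear over 0.10 e more charge, signs aside, at the transition state, acetonitrile in the conductor-like model lowers the barrier in 62, leaves it about the same in 21 and raises it in 17: this step is one of the 21 with about the same barrier; in SMD acetonitrile raises this step's barrier.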